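Start with what is drawn: `C=CC(=O)OC[CH:5]=[CH2:8].FC(F)(F)[C:7](=[O:3])[O:1][OH:2]>>C=CC(=O)OC[C@H:5]1[CH2:8][O:2]1.FC(F)(F)[C:7]([OH:3])=[O:1]`. On the alkene partner, `[CH2:8]=[CH:5]COC(=O)C=C`, C8 is the bare methylene end of the double bond, while C5 carries one hydrogen and the methylene group that leads to the ester oxygen. On the other partner, `[O:3]=[C:7]([O:1][OH:2])C(F)(F)F`, C7 bears the trifluoromethyl group, the carbonyl oxygen O3 and the peroxide oxygen O1; O1 is joined to O2, and O2 carries H2.

The step drawn here, read from left to right, is an epoxidation of an alkene by a peracid (the Prilezhaev reaction).

As drawn, C8-O2 and C5-O2 form, O2-O1 breaks, O2-H2 breaks and H2-O3 forms. O1-C7 rises to a double bond, and C7-O3 and C5-C8 each drop to a single bond. The product `C=CC(=O)OC[C@H]1CO1` holds a three-membered ring, and `O=C(O)C(F)(F)F` is the carboxylic acid left behind.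

The forecaster reasoned that the trifluoromethyl group would make O2 very electrophilic and would weaken O2-O1. It expected the ester oxygen near the double bond to dampen the alkene slightly. The forecaster judged that the barrier would be set by this reactive peracid balanced against a slightly dampened alkene. The forecaster reasoned that the weak O2-O1 would yield easily and would change ahead of C8-O2. The transition state should lie roughly midway through these heavy-atom changes. The forecaster expected the shift of H2 and the final ring closure to come in a distinct later phase, which would give the path two stages.

For all that comes now, unless the sentence names something else, read every energy as electronic energy at B3LYP-D3(BJ)/def2-SVP in the gas phase and every barrier as measured from the complex of the two partners. Here the bond orders are of Wiberg's kind, in the IAO basis.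

For O2 and its partners C5, C8, O1 and H2, at 3% of the stretch of the path in which the bonds change, the electronic energy at B3LYP-D3(BJ)/def2-SVP in the gas phase is 10.0 kcal/mol above the complex of the two partners, with C8-O2 at 2.48 Å (bond order 0.05), C5-O2 at 2.47 Å (0.05), H2-O3 at 1.85 Å (0.07), O2-H2 at 0.99 Å (0.77), O2-O1 at 1.48 Å (0.90).

Where does the transition state lie? The transition state comes at 35% of the stretch of the path in which the bonds change. Look again at O2-O1, C8-O2 and C5-O2: at 35% of the stretch of the path in which the bonds change, the electronic energy at B3LYP-D3(BJ)/def2-SVP in the gas phase is 17.0 kcal/mol above the complex of the two partners, with C8-O2 at 2.11 Å (bond order 0.30), C5-O2 at 2.12 Å (0.27), H2-O3 at 1.77 Å (0.10), O2-H2 at 1.00 Å (0.75), O2-O1 at 1.81 Å (0.53).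

Which of the two bonds at O2 that break is further along at that point? At the transition state, O2-O1 is further along than O2-H2.

For the height of the pass, the calculation offers a barrier of 23.8 kcal/mol in electronic energy above the complex of the two partners at ωB97M-V/def2-TZVP//B3LYP-D3(BJ)/def2-SVP in the gas phase, next to a barrier of 17.0 kcal/mol in electronic energy above the complex of the two partners at B3LYP-D3(BJ)/def2-SVP in the gas phase. The blind forecast of 13.0 kcal/mol for the barrier in electronic energy above the complex of the two partners at B3LYP-D3(BJ)/def2-SVP in the gas phase was 4.0 kcal/mol too low.

On the place of this point, the blind forecast that the transition state would be central does not hold: the several forming and breaking bonds have made 25% of their change in bond order at the transition state, on average: by that measure (under 40% early, over 60% late) it is early; where it lies on the way, in per cent of the stretch, is another measure.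

Do C8-O2 and C5-O2 change one after the other? Along the path C8-O2 and C5-O2 change together. For the hydrogen H2, along the path H2-O3 and O2-H2 change together. The blind forecast that the path would run in two stages does not hold: along the path the bonds change in one stage. Concerning the peroxide bond and its sequence with C8-O2, the forecast that O2-O1 would change before C8-O2 along the path has the numbers leaning for it: the bond orders put O2-O1 ahead at the transition state, though the lead is not large enough on every measure for a firm call.

The point at 35% of the stretch of the path in which the bonds change is not the path's end: its energy stands 75.5 kcal/mol above the minimum at the product end of the path. The calculation gives a reaction energy of -58.5 kcal/mol in electronic energy between the minima at the two ends of the path at B3LYP-D3(BJ)/def2-SVP in the gas phase.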